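The reactant end of the path holds two separate molecules, each with all its bonds as drawn on the left of this scheme: `COC[C:9]#[N+:2][N-:4]C.N#CC[N:3]=[CH2:7]>>COC[C:9]1=[N:2][N:4](C)[CH2:7][N:3]1CC#N`

In `COC[C:9]#[N+:2][N-:4]C` a chain of three atoms carries the formal charges. C9 is triple-bonded to N2, N2 bears the positive charge, and N4 next to it bears the negative charge. C9 also holds a methoxymethyl group, and N4 holds a methyl group. In `N#CC[N:3]=[CH2:7]` N3 is double-bonded to C7, a methylene end, and N3 carries a cyanomethyl group.

Reading across the arrow, two bonds form: C9-N3 and N4-C7. They tie the two ends of the chain to the two atoms of the double bond, so a five-membered ring closes, made of C9, N2, N4, C7 and N3. N2 takes part in neither new bond; it stands in the ring between C9 and N4. C9-N2 is drawn triple on the left and double on the right, and N3-C7 drops to a single bond. The product `COCC1=NN(C)CN1CC#N` is drawn with no formal charges, and each of its three groups stays on the atom that held it. The step drawn here, read from left to right, is a 1,3-dipolar cycloaddition of a nitrile imine to an imine.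

Three things are open: how high the path climbs, where on it the transition state stands, and what the new bonds look like on either side of that point. Here the level is B3LYP-D3(BJ)/def2-SVP in the gas phase, energies are told in electronic energy and a barrier is measured from the complex of the two partners, save where something else is named. By bond order is meant the Wiberg bond order in the IAO basis, by charge the IAO charge. The atoms to watch are C9 and N3 on one side, N4 and C7 on the other: at 3% of the stretch of the path in which the bonds change, the electronic energy at B3LYP-D3(BJ)/def2-SVP in the gas phase is 6.3 kcal/mol above the complex of the two partners, with C9-N3 at 2.71 Å (bond order 0.04), N4-C7 at 2.54 Å (0.08).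

How high is the barrier between the complex and the ring? The calculation gives a barrier of 10.2 kcal/mol at B3LYP-D3(BJ)/def2-SVP in the gas phase, in electronic energy, above the complex of the two partners. Right beside it stands a barrier of 12.0 kcal/mol at ωB97M-V/def2-TZVP//B3LYP-D3(BJ)/def2-SVP in the gas phase, in electronic energy, above the complex of the two partners.

Where does the transition state lie? The transition state is reached at 34% of the stretch of the path in which the bonds change.

Does the transition state count as early or late? Early or late is judged here by the bond orders: on average the two forming bonds have come 22% of their way at the transition state (early under 40%, late over 60%), which makes it early; the place on the way, in per cent of the stretch, is a second measure.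

Along the path the bonds change in one stage. Beyond the transition state the eye stays on the same two pairs of atoms, C9 with N3 and N4 with C7. Which lengths and bond orders do C9-N3 and N4-C7 reach on the product side of the transition state? At 98% of the stretch of the path in which the bonds change, the electronic energy at B3LYP-D3(BJ)/def2-SVP in the gas phase is 41.3 kcal/mol below the complex of the two partners, with C9-N3 at 1.45 Å (bond order 1.00), N4-C7 at 1.53 Å (0.95). At 98% of that stretch the path is not yet at its end: the energy there lies 10.8 kcal/mol above the minimum at the product end of the path. The step as a whole comes with a reaction energy of -52.1 kcal/mol at B3LYP-D3(BJ)/def2-SVP in the gas phase, in electronic energy, between the minima at the two ends of the path.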